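Student: How far does the barrier of this step differ from one level of theory to the next?

Tutor: Begin with the reaction as drawn: `C[C:8]#[N+:9][CH2-:3].C[C:6]#[C:2]CC#N>>C[C:8]1=[N:9][CH2:3][C:2](CC#N)=[C:6]1C`. In the left molecule, C8 carries a methyl group and is triple-bonded to N9, which has the positive formal charge. N9 is bonded to C3, a methylene end with the negative formal charge. In the right molecule, C6 carries a methyl group, and C2 carries a methylene group that leads on to the cyano group. As drawn, from left to right, this step is a 1,3-dipolar cycloaddition of a nitrile ylide to an alkyne. Two bonds form, C8-C6 and C3-C2. C6-C2 and C8-N9 are each drawn triple on the left and double on the right. The product holds a five-membered ring of C8, N9, C3, C2 and C6.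

The saddle point and the minima on both sides were optimised at B3LYP-D3(BJ)/def2-SVP, and each other level is a single point on those geometries. That leaves three things open. What does going to each other level do to the barrier? How high is the barrier at each level? And which reaction energy belongs to each?

One convention comes in here: unless something else is named, barriers are counted from the separated molecules and given in electronic energy, in the gas phase, at B3LYP-D3(BJ)/def2-SVP.

Take the shifts one at a time, beginning with M06-2X/6-311+G(d,p). Going from B3LYP-D3(BJ)/def2-SVP to M06-2X/6-311+G(d,p)//B3LYP-D3(BJ)/def2-SVP, in electronic energy in the gas phase, raises the barrier, counted from the separated molecules, by 2.0 kcal/mol. Now the same functional on its other basis set: going from B3LYP-D3(BJ)/def2-SVP to M06-2X/6-31G(d)//B3LYP-D3(BJ)/def2-SVP, in electronic energy in the gas phase, moves the barrier, counted from the separated molecules, by 0.4 kcal/mol: the two values count as about the same. A different functional is next, and going from B3LYP-D3(BJ)/def2-SVP to PBE0-D3(BJ)/def2-TZVP//B3LYP-D3(BJ)/def2-SVP, in electronic energy in the gas phase, moves the barrier, counted from the separated molecules, by 0.4 kcal/mol: the two values count as about the same. The last functional comes with two basis sets. With the triple-zeta one of the Pople family, going from B3LYP-D3(BJ)/def2-SVP to ωB97X-D/6-311+G(d,p)//B3LYP-D3(BJ)/def2-SVP, in electronic energy in the gas phase, raises the barrier, counted from the separated molecules, by 2.8 kcal/mol. With the other, going from B3LYP-D3(BJ)/def2-SVP to ωB97X-D/def2-SVP//B3LYP-D3(BJ)/def2-SVP, in electronic energy in the gas phase, raises the barrier, counted from the separated molecules, by 2.1 kcal/mol.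

Now for the heights themselves, with the geometry's own level at the head of the list and the others in the same order: on the geometries optimised at B3LYP-D3(BJ)/def2-SVP, the saddle point's and those of the minima on both sides, the barrier in electronic energy above the separated molecules in the gas phase comes to 6.1 kcal/mol at B3LYP-D3(BJ)/def2-SVP, 8.1 kcal/mol at M06-2X/6-311+G(d,p), 6.5 kcal/mol at M06-2X/6-31G(d), 6.5 kcal/mol at PBE0-D3(BJ)/def2-TZVP, 8.9 kcal/mol at ωB97X-D/6-311+G(d,p) and 8.2 kcal/mol at ωB97X-D/def2-SVP.

The last question takes us from the two starting molecules to the product. For the geometry's own level, the calculation arrives at a reaction energy of -93.2 kcal/mol at B3LYP-D3(BJ)/def2-SVP in the gas phase, in electronic energy, between the separate, relaxed molecules of the two sides. The first two single points come out as a reaction energy of -94.1 kcal/mol at M06-2X/6-311+G(d,p)//B3LYP-D3(BJ)/def2-SVP in the gas phase, in electronic energy, between the separate, relaxed molecules of the two sides and a reaction energy of -99.9 kcal/mol at M06-2X/6-31G(d)//B3LYP-D3(BJ)/def2-SVP in the gas phase, in electronic energy, between the separate, relaxed molecules of the two sides. Next stand a reaction energy of -99.9 kcal/mol at PBE0-D3(BJ)/def2-TZVP//B3LYP-D3(BJ)/def2-SVP in the gas phase, in electronic energy, between the separate, relaxed molecules of the two sides and a reaction energy of -98.2 kcal/mol at ωB97X-D/6-311+G(d,p)//B3LYP-D3(BJ)/def2-SVP in the gas phase, in electronic energy, between the separate, relaxed molecules of the two sides. The list closes with a reaction energy of -101.3 kcal/mol at ωB97X-D/def2-SVP//B3LYP-D3(BJ)/def2-SVP in the gas phase, in electronic energy, between the separate, relaxed molecules of the two sides.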